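Both paths start from the same two molecules, the azide `O=S(=O)(c1ccccc1)[N:5]=[N+:8]=[N-:6]` and the unsaturated aldehyde `O=C[CH:4]=[CH2:2]`, and both end in a five-membered ring holding three nitrogens and two carbons. In the azide, N5 carries the phenylsulfonyl group, N8 is the central nitrogen and N6 is the terminal one. In the aldehyde, C4 carries the aldehyde group and C2 is the methylene end. Each path forms two new bonds, one from each end of the nitrogen chain to one alkene carbon, and in each C2-C4 and N5-N8 drop to single bonds.

The fork lies in how the ends are paired. One pairing is drawn as `O=S(=O)(c1ccccc1)[N:5]=[N+:8]=[N-:6].O=C[CH:4]=[CH2:2]>>O=C[C@H:4]1[N:6]=[N:8][N:5](S(=O)(=O)c2ccccc2)[CH2:2]1`: N5-C2 forms and N6-C4 forms, and the substituted carbon ends up on the terminal nitrogen. Call this the terminal-nitrogen path. The other pairing joins N5 to C4 and N6 to C2, and its product is `O=C[C@H]1CN=NN1S(=O)(=O)c1ccccc1`, with the substituted carbon on the nitrogen that bears the sulfonyl group. Call this the substituted-nitrogen path. The drawings leave several matters open. How far have the new bonds come at each transition state? How high is each barrier? Where do the two transition states differ in their charges?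

In both transition states the aldehyde's carbonyl group is s-cis to the reacting C2-C4 double bond, and in both the reacting atoms form a ring of five atoms. For the new bonds and the charges, by bond order is meant the Wiberg bond order in the IAO basis, by charge the IAO charge, at B3LYP-D3(BJ)/def2-SVP. Along the terminal-nitrogen path, N5-C2 has covered 43% of the way to its product bond order at the transition state of the substituted carbon at terminal nitrogen path, and N6-C4 has covered 31% of the way to its product bond order. Along the substituted-nitrogen path, N5-C4 has covered 30% of the way to its product bond order at the transition state of the substituted carbon at substituted nitrogen path, and N6-C2 has covered 45% of the way to its product bond order. On the position of these saddle points, the transition state is early in both paths.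

Energies come next, and unless something else is named, an energy here is an electronic energy at ωB97M-V/def2-TZVP on geometries from B3LYP-D3(BJ)/def2-SVP in the gas phase, and a barrier is counted from the separated molecules. For the two barriers, from the substituted carbon at terminal nitrogen path to the substituted carbon at substituted nitrogen path the barrier in electronic energy above the separated molecules at ωB97M-V/def2-TZVP//B3LYP-D3(BJ)/def2-SVP in the gas phase goes up by 2.5 kcal/mol, from 16.9 kcal/mol to 19.4 kcal/mol. On this comparison, the substituted carbon at terminal nitrogen path is favoured over the substituted carbon at substituted nitrogen path, of the paths computed.

What separates the two transition states in their charges? N5 bears the same group on both paths, and the carbon it meets differs: C2 on one, C4 on the other. For this atom, the charge on N5 at the transition state of the substituted carbon at substituted nitrogen path, -0.43 e, is more negative than that at the transition state of the substituted carbon at terminal nitrogen path, -0.40 e. At the other end of the chain, the charge on N6 at the transition state of the substituted carbon at terminal nitrogen path, -0.11 e, and that at the transition state of the substituted carbon at substituted nitrogen path, -0.12 e, are about the same. And the two alkene carbons? The terminal-nitrogen transition state shows a charge of -0.18 e on C2 at the transition state of the substituted carbon at terminal nitrogen path and a charge of -0.23 e on C4. The substituted-nitrogen transition state shows a charge of -0.14 e on C4 at the transition state of the substituted carbon at substituted nitrogen path and a charge of -0.24 e on C2.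

The two product rings form a separate question, and for them the reaction energy in electronic energy between the separate, relaxed molecules of the two sides at ωB97M-V/def2-TZVP//B3LYP-D3(BJ)/def2-SVP in the gas phase on the substituted carbon at terminal nitrogen path, -26.8 kcal/mol, is lower than that on the substituted carbon at substituted nitrogen path, -24.6 kcal/mol. The same two transition states can also be read against a second pair of barriers, and there the barrier in electronic energy above the separated molecules at B3LYP-D3(BJ)/def2-SVP in the gas phase on the substituted carbon at substituted nitrogen path, 11.3 kcal/mol, is higher than that on the substituted carbon at terminal nitrogen path, 9.0 kcal/mol.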